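What is the barrier of the step `[N:1]1(C[C@@H]2[C@H](C1)[C@@H]2NC(c1nc(n2ccccc12)C(C)C)=O)CCCOC.C[CH2:7][Br:4]>>COCCC[N@@+:1]1([CH2:7]C)C[C@@H]2[C@H](C1)[C@@H]2NC(=O)c1nc(C(C)C)n2ccccc12.[Br-:4]`, and how many numbers does that one saddle point carry?

N1 bears a methoxypropyl chain and two ring methylene groups, and it carries no hydrogen. The saturated nitrogen ring of the substrate has five members and shares a bond with a three-membered carbon ring, and the third carbon of that three-membered ring holds the amide nitrogen. C7 carries a methyl group, two hydrogens and Br4. Between the reactants and the products, N1-C7 forms and C7-Br4 breaks. In the product N1 bears four carbon substituents and a formal positive charge, and Br4 is a bromide anion.

What happens here is a halide displacement at carbon by a tertiary amine.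

How high does the saddle point stand, in which kind of energy is that height quoted, and above which zero?

Energies and structures rest on a neural network potential, OrbMol v2. For this answer, the scale is gas-phase electronic energy, from the separated molecules, except where stated. The step has a barrier that comes to 19.8 kcal/mol in electronic energy above the isolated molecules. The barrier belongs to one initial conformer.

In the treatment after Grimme, each vibration's entropy lies between that of a harmonic oscillator and that of a free rotor, closer to the rotor the softer the vibration, while zero-point energy and enthalpy stay harmonic. On the scale of free energy (Grimme's treatment of low modes, at 298 K and 1 atm), the barrier from the isolated molecules lies 14.5 kcal/mol higher than in electronic energy. The step then has a barrier that comes to 34.3 kcal/mol in free energy above the separate molecules.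

Which zero stands under these figures? The substrate and the bromoethane also have a joint minimum on the reactant side, and that minimum is a second zero. The step then has a barrier that comes to 24.6 kcal/mol in electronic energy above the complex of both partners. The electronic barrier is 4.8 kcal/mol higher from the partners' complex than from the separated molecules. In free energy the same zero gives a barrier that comes to 26.9 kcal/mol in free energy above the complex of both partners. The potential mimics ωB97M-V/def2-TZVPD.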